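Look at what sits on the reacting atoms in `COC[C@@H]1C[C@H:4]2[N:3]=[N:2][C@@H:8]1[CH:6]=[N:9]2>>COC[C@@H]1C[CH:4]=[N:9][CH:6]=[CH:8]1.[N:2]#[N:3]`. C4 is a bridgehead bonded to N3, N9 and a ring methylene. C8 is the other bridgehead, bonded to N2, C6 and the ring carbon that carries the methoxymethyl group. What joins the two bridgeheads? Three bridges of two atoms each: the azo unit of N2 and N3, the imine unit of C6 and N9, and the two saturated carbons.

What has to change? C8-N2 breaks and N3-C4 breaks, and N2 and N3 leave as dinitrogen. C4-N9 rises to a double bond, N9-C6 drops to a single bond, and C8-C6 rises to a double bond. What remains is a six-membered ring.

The step drawn here, read from left to right, is a retro-Diels-Alder loss of dinitrogen from the bicyclic adduct of an azine and an alkene.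

What would you expect from the structures alone? The forecaster reasoned that six electrons would move in a ring. It thought that the bicyclic frame would hold the breaking bonds parallel to the receiving pi system. It expected the imine bridge to accept the electrons released by the breaking bonds. The forecaster argued that the saddle point should be reached without large distortion. The forecaster reasoned that a weak azo unit would be traded for the triple bond of free dinitrogen and a conjugated carbon-nitrogen system.

What does the calculation say? The level is ωB97M-V/def2-TZVP//B3LYP-D3(BJ)/def2-SVP in the gas phase and the energies are given in electronic energy, unless something else is named; a barrier is counted from the reactant at its lowest located minimum. For this step you get a barrier of 12.8 kcal/mol in electronic energy above the reactant at its lowest located minimum at ωB97M-V/def2-TZVP//B3LYP-D3(BJ)/def2-SVP in the gas phase. As for the height of this saddle point, the blind forecast of 26.0 kcal/mol for the barrier in electronic energy above the reactant at its lowest located minimum at ωB97M-V/def2-TZVP//B3LYP-D3(BJ)/def2-SVP in the gas phase lies 13.2 kcal/mol over the calculated value.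

Now go through the kinds of energy. Zero-point energy is the vibrational energy that a molecule keeps even at absolute zero. With that term in place you reach a barrier of 11.0 kcal/mol in electronic energy with zero-point energy above the reactant at its lowest located minimum at ωB97M-V/def2-TZVP//B3LYP-D3(BJ)/def2-SVP in the gas phase. Next, enthalpy brings a barrier of 11.2 kcal/mol in enthalpy above the reactant at its lowest located minimum at ωB97M-V/def2-TZVP//B3LYP-D3(BJ)/def2-SVP in the gas phase. Free energy comes next, with a barrier of 10.7 kcal/mol in free energy (harmonic, 1 atm) above the reactant at its lowest located minimum at ωB97M-V/def2-TZVP//B3LYP-D3(BJ)/def2-SVP in the gas phase. Treat the low modes differently and you read a barrier of 10.8 kcal/mol in free energy (low modes after Grimme, 1 atm) above the reactant at its lowest located minimum at ωB97M-V/def2-TZVP//B3LYP-D3(BJ)/def2-SVP in the gas phase. What about the standard state? The harmonic treatment shows a barrier of 10.7 kcal/mol in free energy (harmonic, 1 M) above the reactant at its lowest located minimum at ωB97M-V/def2-TZVP//B3LYP-D3(BJ)/def2-SVP in the gas phase. The low-mode treatment shows a barrier of 10.8 kcal/mol in free energy (low modes after Grimme, 1 M) above the reactant at its lowest located minimum at ωB97M-V/def2-TZVP//B3LYP-D3(BJ)/def2-SVP in the gas phase.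

Where does the count begin? The minimum at the reactant end of the path is a starting point of its own, and from there you have a barrier of 10.8 kcal/mol in electronic energy above the minimum at the reactant end of the path at ωB97M-V/def2-TZVP//B3LYP-D3(BJ)/def2-SVP in the gas phase.

Where does the step lead? The path ends with a reaction energy in electronic energy between the minima at the two ends of the path at ωB97M-V/def2-TZVP//B3LYP-D3(BJ)/def2-SVP in the gas phase that comes to -35.6 kcal/mol. The geometry method shows a reaction energy in electronic energy between the minima at the two ends of the path at B3LYP-D3(BJ)/def2-SVP in the gas phase that comes to -33.4 kcal/mol. The calculation also has a reaction energy in electronic energy between the separate, relaxed molecules of the two sides at ωB97M-V/def2-TZVP//B3LYP-D3(BJ)/def2-SVP in the gas phase that comes to -33.2 kcal/mol. The blind forecast of -45.0 kcal/mol for the reaction energy in electronic energy between the separate, relaxed molecules of the two sides at ωB97M-V/def2-TZVP//B3LYP-D3(BJ)/def2-SVP in the gas phase lies 11.8 kcal/mol under the calculated value.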